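The forecaster had the drawn structures to go on and no number of the calculation. The step joins two molecules: `C/[N+:1]([CH2-:6])=[CH:10]/[C:2](C)=[O:5].C/[CH:7]=[CH:4]\[N+](=O)[O-]>>C[N:1]1[CH2:6][C@@H:4]([N+](=O)[O-])[C@@H:7](C)[C@H:10]1[C:2](C)=[O:5]`.

The step drawn here, read from left to right, is a 1,3-dipolar cycloaddition of an azomethine ylide to an alkene.

Partner A is `[CH2-:6]/[N+:1](C)=[CH:10]\[C:2](C)=[O:5]`, which bears N1, C2, O5, C6 and C10, and partner B is `C/[CH:7]=[CH:4]\[N+](=O)[O-]`, which bears C4 and C7. Two bonds form, C10-C7 and C6-C4. The product as drawn holds a five-membered ring. Its acetyl group stands on C10, its methyl group on C7 and its nitro group on C4. What barrier, which bond lengths and what kind of transition state can be reasoned from that drawing alone?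

The forecaster pictured partner A as strongly electron-rich and partner B as strongly electron-poor. That pairing should make the barrier low when counted from the complex of the two partners.

The forecaster reasoned that the carbon without the nitro group was the electrophilic end of partner B. It reasoned that C10-C7 should therefore be the more developed bond at the transition state. The acetyl group should drain charge from C10, and the forecaster still expected the shorter bond there. The forecaster expected C6-C4 to stay the longer of the two, even with C6 as the most nucleophilic carbon of partner A.

The forecaster inferred an early transition state from long forming bonds, a low barrier and a strongly exothermic ring closure.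

How high is the climb? What follows is electronic energy with zero-point energy at ωB97M-V/def2-TZVP on geometries from B3LYP-D3(BJ)/def2-SVP in the gas phase, with each barrier counted from the complex of the two partners, wherever nothing else is named. On that footing the calculation arrives at a barrier that comes to 12.9 kcal/mol above the complex of the two partners, in electronic energy with zero-point energy at ωB97M-V/def2-TZVP//B3LYP-D3(BJ)/def2-SVP in the gas phase. The blind forecast of 9.0 kcal/mol for the barrier in electronic energy with zero-point energy above the complex of the two partners at ωB97M-V/def2-TZVP//B3LYP-D3(BJ)/def2-SVP in the gas phase lies 3.9 kcal/mol under the calculated value.

Where does the path end? The step as a whole comes with a -37.7 kcal/mol reaction energy between the minima at the two ends of the path, in electronic energy with zero-point energy at ωB97M-V/def2-TZVP//B3LYP-D3(BJ)/def2-SVP in the gas phase. Between its two ends, the path runs in one stage.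

What does it cost to bring the two partners into shape for the new bonds? The electronic distortion energy of partner A at B3LYP-D3(BJ)/def2-SVP in the gas phase, 11.6 kcal/mol, is larger than that of partner B, 8.7 kcal/mol. Against that cost stands an electronic interaction energy of -22.9 kcal/mol between the two distorted partners at the transition state at B3LYP-D3(BJ)/def2-SVP in the gas phase.

Which pair of frontier orbitals lies closer? The gap from the HOMO of partner A to the LUMO of partner B at B3LYP-D3(BJ)/def2-SVP, 2.7 eV, is smaller than the gap from the HOMO of partner B to the LUMO of partner A at B3LYP-D3(BJ)/def2-SVP, 6.7 eV.

What do the forming bonds measure? The optimised structure has C10-C7 measuring 2.43 Å at the transition state. The forecast of 2.20 Å for C10-C7 is 0.23 Å shorter than the calculated value. The second new bond comes with C6-C4 measuring 2.23 Å. The forecast of 2.50 Å for C6-C4 is 0.27 Å longer than the calculated value. The forecast that C10-C7 would be the shorter of the two forming bonds does not hold. The path finishes with C10-C7 measuring 1.58 Å at the product end of the path and C6-C4 measuring 1.55 Å.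

One definition comes next: by bond order is meant the Wiberg bond order in the IAO basis, by charge the IAO charge, at B3LYP-D3(BJ)/def2-SVP. How far have the bonds come at the transition state? Within partner B and along the ylide, the calculation has a C7-C4 bond order of 1.46 at the transition state and a C6-N1 bond order of 1.38. On the acetyl side stand a C10-C2 bond order of 1.14 and a C2-O5 bond order of 1.71. The new bonds show a C10-C7 bond order of 0.30 and a C6-C4 bond order of 0.33. C10-C7 stands at 32% of its change in bond order, and C6-C4 stands at 34% of its change in bond order. The structure carries a synchronicity of 0.97 at the transition state, and C6-C4 and C10-C7 are about equally far along at the transition state. On average the two forming bonds stand at 33% of their change in bond order at the transition state. The blind forecast that the transition state would be early holds: the saddle point is early. The transition state computed for this step is the exo one; the endo one lies lower in energy.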